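`C[C:9]1=[CH:2][N:3]=[CH:5]N(O)C1`

What becomes of the bonds C9-C5, C9-C2, C2-N3 and C5-N3 in the step `C[C:9]1=[CH:2][N:3]=[CH:5]N(O)C1>>C[C:9]12CN(O)[CH:5]1[N:3]=[CH:2]2`? A class here gathers steps in which the same bonds change; in this step a carbon-carbon bond forms, a carbon-nitrogen single bond becomes a double bond, a carbon-carbon double bond becomes a single bond and a carbon-nitrogen double bond becomes a single bond; its fellow members are steps that start from one molecule, from a public data set, recomputed here. In the steps of one class the same bonds change and the same ones share an atom; the members have at most 10 non-hydrogen atoms. The bond to be made is C9-C5, and no bond breaks outright: C9-C2 drops to a single bond, C5-N3 drops to a single bond, and C2-N3 rises to a double bond. The reactant is a six-membered ring of four carbons and two nitrogens. From C9 it runs through C2, N3, C5, a nitrogen that bears a hydroxyl group, and a methylene group back to C9, with two ring atoms between C9 and C5 on either path. Its double bonds are C9-C2 and C5-N3, joined through the single bond C2-N3. C9 carries a methyl group, C2 and C5 carry one hydrogen each, and N3 carries no substituent. At the saddle point the reacting atoms form a ring of four atoms. In the product, the new bond C9-C5 is shared by two four-membered rings, one holding C2 and N3, the other the hydroxyl-bearing nitrogen and the methylene group. C9 now bears four carbon neighbours, and C5 bears its hydrogen and two nitrogens beside C9. The two barriers told here count from the minimum at the reactant end of the path; in this class one molecule passes through the saddle point; all at B3LYP-D3(BJ)/def2-SVP in the gas phase, the geometries and harmonic frequencies too. The zero-point energy is the vibrational energy left at absolute zero; the saddle point's share less the starting point's is added to the electronic barrier. This step's barrier: 68.6 kcal/mol in electronic energy, 66.3 kcal/mol with zero-point energy; the correction is -2.3 kcal/mol. The class is counted over 190 steps: their median correction is -0.9 kcal/mol, and four in five of them fall between -1.7 kcal/mol and -0.4 kcal/mol; the step told here lies under that range. The rule to carry over: electronic barrier less 0.9 kcal/mol gives the barrier with zero-point energy, within 0.8 kcal/mol for at least four in five counted steps. The rule's answer for this step is 67.7 kcal/mol, the calculated barrier 66.3 kcal/mol; they part by 1.4 kcal/mol: outside the margin.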